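`CS(=O)(=O)[N:8]=[N+:6]=[N-:7].O=C(C1CC1)[CH:9]=[CH2:4]`

The ring of atoms in which the bonds change has five members at the saddle point, N8, N6, N7, C4 and C9, in the reaction `CS(=O)(=O)[N:8]=[N+:6]=[N-:7].O=C(C1CC1)[CH:9]=[CH2:4]>>CS(=O)(=O)[N:8]1[N:6]=[N:7][CH2:4][C@H:9]1C(=O)C1CC1`. As drawn, from left to right, this step is a 1,3-dipolar cycloaddition of an azide to an alkene.

What has to happen between these atoms? The azide `CS(=O)(=O)[N:8]=[N+:6]=[N-:7]` carries the sulfonyl group on N8, and its chain of three nitrogens ends in N7. The alkene `[CH2:4]=[CH:9]C(=O)C1CC1` has a carbonyl group on C9, which also bears a cyclopropyl ring, and C4 is the methylene end. Two bonds form, N8-C9 and N7-C4. C9-C4 drops to a single bond, and N8-N6 drops to a single bond. At the saddle point the shape is s-cis: the oxygen of the carbonyl group on C9 stands on the same side of its bond to C9 as the double bond C9-C4.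

Where do the structures come from? The saddle point and the minima on both sides were optimised at B3LYP-D3(BJ)/def2-SVP, and every other level here is a single point on those geometries. Two questions are open: what each of the other levels does to the barrier, and how high the barrier is at each.

What does B3LYP-D3(BJ)/6-31G(d) do to it? Energies are given in electronic energy at B3LYP-D3(BJ)/def2-SVP in the gas phase and a barrier is counted from the separated molecules, unless something else is named. In the calculation, with B3LYP-D3(BJ)/def2-SVP as the reference, B3LYP-D3(BJ)/6-31G(d)//B3LYP-D3(BJ)/def2-SVP gives a barrier, counted from the separated molecules, that is 1.2 kcal/mol lower, in electronic energy in the gas phase.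

And ωB97M-V/def2-TZVP? Here the calculation has it that with B3LYP-D3(BJ)/def2-SVP as the reference, ωB97M-V/def2-TZVP//B3LYP-D3(BJ)/def2-SVP gives a barrier, counted from the separated molecules, that is 7.9 kcal/mol higher, in electronic energy in the gas phase.

How high, then, is the barrier itself at each level? As computed, on the geometries optimised at B3LYP-D3(BJ)/def2-SVP, the saddle point's and those of the minima on both sides, the barrier in electronic energy above the separated molecules in the gas phase comes to 8.1 kcal/mol at B3LYP-D3(BJ)/def2-SVP, 6.9 kcal/mol at B3LYP-D3(BJ)/6-31G(d) and 16.0 kcal/mol at ωB97M-V/def2-TZVP.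

What separates the two reacting molecules from the product `CS(=O)(=O)N1N=NC[C@H]1C(=O)C1CC1` in energy? The calculation puts the step at a reaction energy of -28.3 kcal/mol in electronic energy between the separate, relaxed molecules of the two sides at B3LYP-D3(BJ)/def2-SVP in the gas phase. Next to it stands a reaction energy of -28.9 kcal/mol in electronic energy between the separate, relaxed molecules of the two sides at B3LYP-D3(BJ)/6-31G(d)//B3LYP-D3(BJ)/def2-SVP in the gas phase. The remaining single point brings a reaction energy of -29.8 kcal/mol in electronic energy between the separate, relaxed molecules of the two sides at ωB97M-V/def2-TZVP//B3LYP-D3(BJ)/def2-SVP in the gas phase.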